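The ring in which the bonds change is the one drawn on the left of `O=[S@@:3]1[CH2:1][CH:4]=[CH:8][C@H:6](Cc2ccccc2)[O:9]1>>O=[S:3]=[O:9].c1ccc(C/[CH:6]=[CH:8]/[CH:4]=[CH2:1])cc1`, read round from S3 through C1, C4, C8 and C6 to O9 and back to S3. It has six members: one sulfur, one oxygen and four carbons. The step drawn here, read from left to right, is a retro-hetero-Diels-Alder loss of sulfur dioxide from a sultine to a diene. In the sultine, S3 is joined by single bonds to C1 and O9 and carries a doubly bonded oxygen outside the ring. C1 is a ring methylene carbon. C4 and C8 share the one carbon-carbon double bond of the ring. C6 bears O9, one hydrogen and a benzyl group, and both C6 and S3 are stereocentres as drawn. Two single bonds break, C1-S3 and C6-O9, and the ring opens into two molecules. C1-C4 and C8-C6 each rise to a double bond, and C4-C8 drops to a single bond. That leaves an open-chain diene with a methylene end at C1, a trans double bond at C8-C6 and the benzyl group on C6. O9-S3 rises to a double bond, and S3 now bears its two oxygens alone, as sulfur dioxide. One level throughout, B3LYP-D3(BJ)/def2-SVP, geometries and harmonic frequencies included; 298.15 K, an ideal gas at 1 atm; in this class one molecule passes through the saddle point; each barrier is taken from the reactant at its lowest located minimum. The Gibbs free energy of activation is the electronic barrier plus the changes in zero-point energy and thermal enthalpy, plus the entropy term, which is minus the temperature times the change in entropy. A correction of -2.1 kcal/mol leads from this step's barrier of 17.9 kcal/mol in electronic energy to 15.8 kcal/mol in free energy. Taken alone the entropy term amounts to -0.5 kcal/mol; with one molecule, translation is kept and rotation nearly so, and what changes is vibration. 324 steps of the class are counted: their median correction is -1.9 kcal/mol, and four of five run from -2.3 kcal/mol to -1.2 kcal/mol; this step's correction lies inside that range. Taking 1.9 kcal/mol off the electronic barrier of each of these steps gave the one in free energy to within 0.7 kcal/mol in at least four cases in five: the margin to keep. For this step the median correction gives 16.0 kcal/mol, the computed barrier 15.8 kcal/mol: a gap of 0.2 kcal/mol, inside the margin.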